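`C[C:5](c1ccoc1C1=CN2CCC1CC2)=[O:2].[IrH+:1]<-1<-2<-3<-4<-5(<-[c]6(C)[c]5([c]2([c-]4([c]63C)C)C)C)[O:4]CC[NH:6]1C>>C[C@H:5](c1ccoc1C1=CN2CCC1CC2)[OH:2].[Ir+:1]<-1<-2<-3<-45(<-[c]6(C)[c-]4([c]3(C)[c]1([c]26C)C)C)[O:4]CC[N:6]5C`

Start at the methyl group of the ketone: it sits on C5, which also carries O2 and a furan ring, and the neighbouring furan carbon bears a bridged bicyclic amine holding a carbon-carbon double bond. An arrow marks a ligand atom that lends electrons to the metal, and arrows from neighbouring carbons stand together for one side-on hold. In the partner, an ethylene bridge joins O4 to N6, N6 carries a methyl group and H6, and both O4 and N6 sit on Ir1, as does H1. In the starting complex Ir1 holds pentamethylcyclopentadienyl and an amino alkoxide. The step is a transfer of two hydrogens, one from iridium and one from nitrogen, to a carbonyl group. As the drawing has it, C5-H1 and O2-H6 form, and Ir1-H1 and N6-H6 break. Energies and geometries were computed with a neural network potential named OrbMol v2. The whole is neutral, as the charges drawn on the metal and on its ring cancel. At the start and at the end the two drawn molecules form a single complex.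

The forecaster saw the structures, the type of step, the method and a remark on the start, and no number. The forecaster took the metal for a saturated, electron-rich hydride, with the ring and O4 both pushing density onto Ir1, which made H1 strongly hydridic, while H6 on the neutral amine N6 looked acidic enough to hydrogen-bond to O2 at the start. It pictured an outer-sphere, concerted but asynchronous transfer through a ring-like arrangement, with H1 reaching C5 first and H6 following to O2 largely after the saddle point. Donation from the furan into the carbonyl seemed to deactivate it, and the bicyclic group and the methyl group crowded C5, while the pre-organising hydrogen bond did not count, as the energies were electronic and taken from that bound minimum; it settled on a moderate barrier. The product it read as an unsaturated amido alkoxide, helped by donation from the nitrogen into the vacant metal orbital, yet the alkoxide competed for that orbital and the ketone's conjugation was lost. It reasoned that the new alcohol could hydrogen-bond to N6 or O4 and recover some energy, leaving the step mildly uphill. A mildly uphill step suggested a somewhat late saddle point for the hydride, and it let Ir1-H1 stretch only moderately, the hydrogen staying near the heavy metal.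

OrbMol v2 imitates ωB97M-V/def2-TZVPD, and a small network taught at that level on like steps corrected the electronic energies. Zero-point energy is missing from the electronic energies, while a hydrogen moves in this step. Numbers mean gas-phase electronic energy, measured from the starting form. The path passes through a saddle point 22.6 kcal/mol above the start. Only one starting arrangement and conformer of the partners was followed. For the barrier the forecast stood at 11.0 kcal/mol, 11.6 kcal/mol too low. The end lies 2.2 kcal/mol above the start. That leaves 20.4 kcal/mol for the reverse step. For the end minus the start the guess was 4.0 kcal/mol, 1.8 kcal/mol too high.

The bond lengths come next. The hydride still bridges metal and carbon at the transition state, nearer to carbon, while the proton is on the move. Ir1-H1 is 1.60 Å in the first minimum and 1.94 Å in the transition structure. On Ir1-H1 at the saddle the forecaster offered 1.74 Å, which is 0.20 Å too short. C5-H1 moves from 1.22 Å at the saddle point to 1.10 Å in the second minimum. The guess for C5-H1 in the transition structure, 1.50 Å, lay 0.28 Å too long. N6-H6 moves from 1.02 Å in the first minimum to 1.17 Å in the transition state. O2-H6 is 0.98 Å in the second minimum. The saddle-point length of O2-H6 is left out, as the method fixes it less well. At the saddle point the angle N6-H6-O2 comes to 171°. O2-C5 is 1.33 Å at the saddle, against 1.22 Å in the first minimum and 1.42 Å in the second minimum. In the first minimum Ir1-N6 is 2.16 Å, at the transition state 2.10 Å, in the second minimum 1.96 Å. Ir1-O4 goes from 2.06 Å in the first minimum to 2.00 Å at the transition state and to 1.96 Å in the second minimum.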